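`N#Cc1ccc(-c2cccc(-[c:3]3[n:4][s:2][c:9](=O)[o:6]3)c2)cc1`

Read off the drawing, C3 bears an aryl group and is bonded to N4 and O6, while C9 bears a carbonyl oxygen and is bonded to S2 and O6, in this reaction: `N#Cc1ccc(-c2cccc(-[c:3]3[n:4][s:2][c:9](=O)[o:6]3)c2)cc1>>N#Cc1ccc(-c2cccc([C:3]#[N+:4][S-:2])c2)cc1.O=[C:9]=[O:6]`. As drawn, from left to right, this step is a loss of carbon dioxide from a 1,3,4-oxathiazol-2-one to a nitrile sulfide.

The reactant `N#Cc1ccc(-c2cccc(-[c:3]3[n:4][s:2][c:9](=O)[o:6]3)c2)cc1` is two benzene rings joined by a single bond, with a heterocycle on one and a cyano group on the other. The cyano group stands para to the bond between the benzene rings, and the heterocycle stands meta to that bond. The heterocycle is a five-membered ring of two carbons, one nitrogen, one sulfur and one oxygen. Going round it from C3, there is N4 by a double bond, then S2, then C9, then O6, and back to C3. The carbonyl oxygen on C9 stands outside the ring. N4 and S2 carry nothing beyond their ring neighbours. C3 is the one ring atom with a carbon substituent, and the aryl group stays on it through the step.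

Two bonds break, C3-O6 and S2-C9, and these cut the ring into two pieces. One piece holds C9, O6 and the carbonyl oxygen. C9-O6 rises to a double bond. That piece leaves as carbon dioxide, `O=C=O`. The other piece holds C3, N4 and S2, still joined through the nitrogen-sulfur bond, with the whole biaryl on C3. In `N#Cc1ccc(-c2cccc([C:3]#[N+:4][S-:2])c2)cc1`, C3-N4 is drawn as a triple bond, N4 bears a formal plus charge and S2 a formal minus charge.

Geometries from B3LYP-D3(BJ)/def2-SVP; on them electronic energies in the gas phase, barriers from the reactant at its lowest located minimum. 34.2 kcal/mol at B3LYP-D3(BJ)/def2-SVP, 33.5 kcal/mol at B3LYP-D3(BJ)/def2-TZVP: this step's barrier moves by -0.7 kcal/mol between the two. In its class, 97 steps computed alike, the same change comes to -0.6 kcal/mol in the median and to between -0.8 kcal/mol and -0.3 kcal/mol in eight of ten: this step lies inside that span. What to allow for on a next step of this class computed alike: 0.3 kcal/mol around the barrier at B3LYP-D3(BJ)/def2-SVP with the class's median added, as in eight of ten or more of these steps. For this step too the sum came within the allowance: 33.6 kcal/mol, 0.1 kcal/mol from its barrier at B3LYP-D3(BJ)/def2-TZVP. B3LYP-D3(BJ)/def2-TZVP puts this step's barrier too low: on the same geometries ωB97M-V/def2-TZVP gives 41.8 kcal/mol.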